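`C[C-:2]([N+:8](c1cccnc1)=[CH2:4])[CH:7]=[C:9](C)[CH3:3]>>C/[C:2]([N:8](c1cccnc1)[CH3:4])=[CH:7]/[C:9](C)=[CH2:3]`

`CC[N+:8](=[CH2:4])[C-:2](C)[CH:7]=[C:9](C)[CH3:3]>>CC[N:8]([CH3:4])/[C:2](C)=[CH:7]\[C:9](C)=[CH2:3]`

The two reactions drawn here belong to one class: read from left to right, each is a [1,6] shift of hydrogen from a methyl group, cis to the dipole on the far carbon of the vinyl group, to the methylene end of a vinyl azomethine ylide, giving an N-methyl-1-aminodiene.

The single change between the 3-pyridyl member and the ethyl member is the group on N8: a 3-pyridyl ring in the one, an ethyl group in the other. Each reactant is an ylide with a formal positive charge on N8 and a formal negative charge on C2. N8 carries a double bond to the methylene carbon C4 and a single bond to C2. C2 bears a methyl group and the vinyl unit of C7 and C9, and the far carbon C9 holds two methyl groups; one of these, C3, carries the hydrogen H3. In both reactions the H3-C3 bond breaks and the H3-C4 bond forms. C3-C9 rises to a double bond, C7-C2 rises to a double bond, C9-C7 drops to a single bond, and N8-C4 drops to a single bond. The varied group stands on N8, next to C4, the carbon that gains H3, and is separated from C3 by C2, C7 and C9. The products are neutral dienes: C4 ends as a methyl group on N8, which keeps the varied group and its bond to C2, and C2, C7, C9 and C3 make up the diene chain.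

A barrier means, for both members, the height above the reactant at its lowest located minimum; the geometries come from B3LYP-D3(BJ)/def2-SVP for both kinds of energy, the harmonic frequencies from the same level; the numbers compared are barriers at B3LYP-D3(BJ)/def2-SVP in the gas phase; at 1.0 kcal/mol or less a gap counts as too close to call; to get the zero-point-corrected energy, the harmonic vibrations' zero-point energy is added to the electronic energy. For the 3-pyridyl member the barrier in electronic energy is 5.1 kcal/mol, for the ethyl member it is 6.7 kcal/mol: the 3-pyridyl member has the lower barrier, by 1.6 kcal/mol. The 3-pyridyl member comes to a barrier of 3.1 kcal/mol in the zero-point-corrected energy, the ethyl member to one of 4.5 kcal/mol: the 3-pyridyl member has the lower barrier, by 1.4 kcal/mol. With the change of the kind of energy the 3-pyridyl member's barrier moves by -2.0 kcal/mol and the ethyl member's by -2.2 kcal/mol; the ethyl member's barrier less the 3-pyridyl member's makes a gap of +1.6 kcal/mol before the change and of +1.4 kcal/mol after, a move of 0.2 kcal/mol. Taking the counted pairs of the class together, 80 pairs of 81 reactions, barriers move by 1.5 kcal/mol in the median, gaps by 0.2 kcal/mol, each taken without its sign; in eight of ten pairs the gap moves by 0.4 kcal/mol at most; taken over the 42 pairs whose gap is called in electronic energy: the same order in the zero-point-corrected energy in 34, the other order in none, too close to call in 8; the class's count takes in this pair too. With a further pair of the class in view, carry the gap over from electronic energy to the zero-point-corrected energy unchanged and allow 0.4 kcal/mol, which covers eight cases of ten; the barriers themselves move at least twice as far: 1.5 kcal/mol in the median against 0.2 kcal/mol; how true the harmonic treatment is lies outside these numbers. Worked on this pair: a move of 0.2 kcal/mol, within the allowance of 0.4 kcal/mol; the order of the two holds, with the 3-pyridyl member the lower in electronic energy as in the zero-point-corrected energy.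

How often such an estimate holds was counted on some computed cases of the class; for further cases it may hold less often.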